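The reactant `CCC(=O)[C@H:5]([CH:1]=[CH2:7])[N+:2](C)(C)[O-:6]` has its reacting atoms gathered around C5. C5 is a stereocentre: it bears a hydrogen, a propanoyl group attached through its carbonyl carbon, the vinyl group made up of C1 and C7, and the cationic nitrogen N2. N2 in turn bears two methyl groups and the anionic oxygen O6, and C7 is the methylene end of the vinyl group. O6 and C7 are unbonded in the reactant, while N2 and C5 are bonded.

Both paths start from this one structure and run as drawn in `CCC(=O)[C@H:5]([CH:1]=[CH2:7])[N+:2](C)(C)[O-:6]>>CCC(=O)/[CH:5]=[CH:1]\[CH2:7][O:6][N:2](C)C`. C7-O6 forms and C5-N2 breaks. C1-C5 rises to a double bond and C7-C1 drops to a single bond. N2 stays bonded to O6, and the dimethylamino group ends up attached to the carbon chain through that oxygen. The fork lies in the new alkene: the Z-alkene path gives `CCC(=O)/[CH:5]=[CH:1]\[CH2:7][O:6][N:2](C)C` and the E-alkene path gives `CCC(=O)/[CH:5]=[CH:1]/[CH2:7][O:6][N:2](C)C`. The bonds that change are the same on both paths. What separates the two products is the arrangement about C1-C5, with the propanoyl group and C7 on the same side in the Z-alkene and on opposite sides in the E-alkene.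

From the structures alone, a forecaster would look to the propanoyl group on C5 as the one thing that tells the paths apart. The forecaster reasoned that on the E-alkene path this group would sit on the outside of the reacting loop, away from the dimethylamino unit. There it could lie in conjugation with the forming double bond. On the Z-alkene path the group would have to point inward, toward the methyl groups on N2. The forecaster thought that it would then twist partly out of conjugation and give up that stabilisation. The forecaster expected that the E-alkene path would have the lower barrier.

What follows is electronic energy at ωB97M-V/def2-TZVP on geometries from B3LYP-D3(BJ)/def2-SVP in the gas phase, with each barrier counted from the reactant at its lowest located minimum, wherever nothing else is named. The blind forecast that the E-alkene path would have the lower barrier does not hold: the barrier in electronic energy above the reactant at its lowest located minimum at ωB97M-V/def2-TZVP//B3LYP-D3(BJ)/def2-SVP in the gas phase on the Z-alkene path, 18.5 kcal/mol, and that on the E-alkene path, 18.3 kcal/mol, are about the same.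

What do the two saddle points look like? Both transition states are s-cis: the oxygen of the carbonyl group on C5 lies on the same side of its bond to C5 as the forming double bond C1-C5. Bond orders are Wiberg bond orders in the IAO basis and charges are IAO charges, at B3LYP-D3(BJ)/def2-SVP. In the calculation, the first saddle point shows C7-O6 at 2.70 Å and C5-N2 at 1.90 Å at the Z-alkene transition state. C5-N2 is further along than C7-O6 at the Z-alkene transition state. The E-alkene path comes next, and its saddle point shows C7-O6 at 2.75 Å and C5-N2 at 2.00 Å at the E-alkene transition state. C5-N2 is further along than C7-O6 at the E-alkene transition state. The transition state is early in both paths.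

With both saddle points in hand, the two barriers can be set against each other. The barrier in electronic energy above the reactant at its lowest located minimum at ωB97M-V/def2-TZVP//B3LYP-D3(BJ)/def2-SVP in the gas phase of the E-alkene path and that of the Z-alkene path lie 0.2 kcal/mol apart, which counts as about the same, and the E-alkene path and the Z-alkene path lie too close to name a winner.

What else can be compared at the two transition states? The two paths are about the same in the charge on C7, the charge on C5 and the charge on N2, all at the transition state. Next comes the migrating oxygen, where the calculation has a charge of -0.52 e on O6 at the Z-alkene transition state and a charge of -0.50 e on O6 at the E-alkene transition state. Turning to the two alkenes, the reaction energy in electronic energy between the reactant and the product, each at its lowest located minimum at ωB97M-V/def2-TZVP//B3LYP-D3(BJ)/def2-SVP in the gas phase on the Z-alkene path, -13.5 kcal/mol, and that on the E-alkene path, -14.3 kcal/mol, are about the same. For a second pair of barriers, the barrier in electronic energy above the reactant at its lowest located minimum at B3LYP-D3(BJ)/def2-SVP in the gas phase on the E-alkene path, 8.8 kcal/mol, is lower than that on the Z-alkene path, 10.8 kcal/mol.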